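`CCC[C:1](CCC)=[C:9]=O.[CH:8]#[CH:3]>>CCC[C:1]1(CCC)[C:9](=O)[CH:8]=[CH:3]1`

`COC[C:1](COC)=[C:9]=O.[CH:8]#[CH:3]>>COC[C:1]1(COC)[C:9](=O)[CH:8]=[CH:3]1`

The two reactions drawn here belong to one class: read from left to right, each is a [2+2] cycloaddition of a ketene with an alkyne to a cyclobutenone.

One thing differs between the two structures: the pair of chains on C1, propyl groups in the propyl member and methoxymethyl groups in the methoxymethyl member. A methoxymethyl chain has an oxygen where the propyl chain has its middle methylene. Everything else in the drawings is shared. Each ketene is disubstituted: C1 carries the two chains and is double-bonded to C9, and C9 is double-bonded to the ketene oxygen. The partner in both members is ethyne, with C8 triple-bonded to C3 and one hydrogen on each carbon. Two bonds form, C1-C3 and C9-C8, the same pair in both members, and no bond breaks outright. C1-C9 drops to a single bond, and C8-C3 drops to a double bond. The changed groups stand directly on a reacting atom: C1 gains a bond to C3 and keeps both chains. The ketene oxygen stays on C9 as a ketone oxygen. Each product is a four-membered ring with one ring double bond and one ketone. Going round it, the atoms run C1, C9, C8, C3, with the two chains on C1, now a carbon with four carbon neighbours, and one hydrogen each on C8 and C3.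

Each structure is optimised at B3LYP-D3(BJ)/def2-SVP, and the harmonic frequencies are computed on it at the same level; which barrier is the lower is said only for gaps over 1.0 kcal/mol; every barrier below is computed at B3LYP-D3(BJ)/def2-SVP in the gas phase; for either member a barrier is the height above the separated molecules; a free energy here means 298.15 K and an ideal gas at 1 atm for every molecule; at the saddle point the two molecules move as one: of two molecules' translation and rotation only one molecule's is left, and the free energy counts that loss where the electronic energy does not.

For the propyl member the barrier in electronic energy is 25.9 kcal/mol, for the methoxymethyl member it is 27.9 kcal/mol; the gap is 2.0 kcal/mol, and the lower barrier is the propyl member's.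

The propyl member comes to a barrier of 36.1 kcal/mol in free energy, the methoxymethyl member to one of 38.9 kcal/mol, a gap of 2.8 kcal/mol with the propyl member as the lower.

Between electronic energy and free energy the two barriers move by +10.2 kcal/mol (the propyl member) and +11.0 kcal/mol (the methoxymethyl member); the gap, the methoxymethyl member's barrier less the propyl member's, goes from +2.0 kcal/mol to +2.8 kcal/mol: a move of 0.8 kcal/mol.

For the 66 pairs counted in this class, which 59 reactions make up, by size, the median move is 11.6 kcal/mol for a barrier and 1.0 kcal/mol for a gap, and eight gaps of ten move by 1.9 kcal/mol or less; the order that is called in electronic energy, in 57 pairs, stands in free energy in 51, is turned round in none and is too close to call in 6; the count takes in this pair too.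

For a further pair of this class, take the gap in electronic energy as the estimate of the gap in free energy, usually to within 1.9 kcal/mol; a single barrier is another matter: its median move, 11.6 kcal/mol, is at least twice the gap's, 1.0 kcal/mol; these numbers are on the change of the kind of energy alone, not on how true the harmonic treatment is.

Worked on this pair: a move of 0.8 kcal/mol, within the allowance of 1.9 kcal/mol; and the order stands: the lower barrier is the propyl member's in electronic energy and in free energy.

How often such an estimate holds was counted on some computed cases of the class; for further cases it may hold less often.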